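Student: How high is the barrier of this step, and how far does that number differ from one level of theory to another?

Tutor: In `C[C:5](C)=[N+:2]=[N-:6].Fc1cccc(C[C:3]#[CH:4])c1>>C[C:5]1(C)[N:2]=[N:6][CH:4]=[C:3]1Cc1cccc(F)c1` the bonds to be made are C5-C3 and N6-C4, and none is broken outright. C5 is the carbon with the two methyl groups, joined to N2 by a double bond in the diazo partner. C5-N2 drops to a single bond. C3 and C4 are the two carbons of the triple bond, with C3 bearing the methylene group of the fluorinated benzene ring. C3-C4 drops to a double bond. The drawn product holds a ring of five atoms, C5, N2, N6, C4 and C3, and C5 keeps both methyl groups.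

As drawn, from left to right, this step is a 1,3-dipolar cycloaddition of a diazo compound to an alkyne.

The saddle point of this step and the minima on both sides were optimised at B3LYP-D3(BJ)/def2-SVP, and at that saddle point the reacting atoms form a ring of five atoms. Every other level is a single point on those geometries. Three questions are open. What does each other level do to the barrier? How high is the barrier at each level? And what is the reaction energy at each?

The level is B3LYP-D3(BJ)/def2-SVP in the gas phase, the energies are given in electronic energy and a barrier is counted from the complex of the two partners, unless something else is named.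

Take the shifts in turn. The first single point changes the basis set alone. Going from B3LYP-D3(BJ)/def2-SVP to B3LYP-D3(BJ)/def2-TZVP//B3LYP-D3(BJ)/def2-SVP, in electronic energy in the gas phase, moves the barrier, counted from the complex of the two partners, by 0.1 kcal/mol: the two values count as about the same. The second changes the method and keeps the basis set of the geometry's level. Going from B3LYP-D3(BJ)/def2-SVP to PBE0-D3(BJ)/def2-SVP//B3LYP-D3(BJ)/def2-SVP, in electronic energy in the gas phase, lowers the barrier, counted from the complex of the two partners, by 1.2 kcal/mol. The third changes both method and basis set. Going from B3LYP-D3(BJ)/def2-SVP to ωB97M-V/def2-TZVP//B3LYP-D3(BJ)/def2-SVP, in electronic energy in the gas phase, raises the barrier, counted from the complex of the two partners, by 1.2 kcal/mol. The fourth changes the method again and keeps the original basis set. Going from B3LYP-D3(BJ)/def2-SVP to ωB97X-D/def2-SVP//B3LYP-D3(BJ)/def2-SVP, in electronic energy in the gas phase, raises the barrier, counted from the complex of the two partners, by 2.3 kcal/mol. The fifth uses that same method with the basis set of the first single point. Going from B3LYP-D3(BJ)/def2-SVP to ωB97X-D/def2-TZVP//B3LYP-D3(BJ)/def2-SVP, in electronic energy in the gas phase, raises the barrier, counted from the complex of the two partners, by 2.8 kcal/mol.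

Now the barriers themselves, in that same order of levels. The barrier in electronic energy above the complex of the two partners in the gas phase, always with the saddle point and the minima on both sides as optimised at B3LYP-D3(BJ)/def2-SVP, comes to 18.0 kcal/mol at B3LYP-D3(BJ)/def2-SVP, 18.1 kcal/mol at B3LYP-D3(BJ)/def2-TZVP, 16.8 kcal/mol at PBE0-D3(BJ)/def2-SVP, 19.2 kcal/mol at ωB97M-V/def2-TZVP, 20.3 kcal/mol at ωB97X-D/def2-SVP and 20.8 kcal/mol at ωB97X-D/def2-TZVP.

The last question concerns the two ends of the path. Forming C5-C3 and N6-C4 brings a reaction energy that comes to -49.2 kcal/mol between the minima at the two ends of the path, in electronic energy at B3LYP-D3(BJ)/def2-SVP in the gas phase. For the same two minima there is also a reaction energy that comes to -46.5 kcal/mol between the minima at the two ends of the path, in electronic energy at B3LYP-D3(BJ)/def2-TZVP//B3LYP-D3(BJ)/def2-SVP in the gas phase. Next comes a reaction energy that comes to -58.2 kcal/mol between the minima at the two ends of the path, in electronic energy at PBE0-D3(BJ)/def2-SVP//B3LYP-D3(BJ)/def2-SVP in the gas phase. Then stands a reaction energy that comes to -54.4 kcal/mol between the minima at the two ends of the path, in electronic energy at ωB97M-V/def2-TZVP//B3LYP-D3(BJ)/def2-SVP in the gas phase. The fifth entry is a reaction energy that comes to -55.9 kcal/mol between the minima at the two ends of the path, in electronic energy at ωB97X-D/def2-SVP//B3LYP-D3(BJ)/def2-SVP in the gas phase. The sixth is a reaction energy that comes to -53.2 kcal/mol between the minima at the two ends of the path, in electronic energy at ωB97X-D/def2-TZVP//B3LYP-D3(BJ)/def2-SVP in the gas phase.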